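The structures of `O=[C:3]=[C:6](Cl)Cl.CCC(C)(C)[C:5]#[CH:7]>>CCC(C)(C)[C:5]1=[CH:7][C:3](=O)[C:6]1(Cl)Cl` put two chlorine atoms on C6 and the oxygen on C3, while C5 carries a quaternary carbon with two methyl groups and an ethyl group, and C7 carries a hydrogen. Partner A is `O=[C:3]=[C:6](Cl)Cl`, which bears C3 and C6, and partner B is `[CH:7]#[C:5]C(C)(C)CC`, which bears C5 and C7. As drawn, from left to right, this step is a [2+2] cycloaddition of a ketene with an alkyne to a cyclobutenone.

Two bonds form, C6-C5 and C3-C7. The dichlorinated carbon C6 meets the alkyl-bearing alkyne carbon C5, and the carbonyl carbon C3 meets the terminal carbon C7. C6-C3 drops to a single bond, and C7-C5 is drawn triple on the left and double on the right. The product holds a ring of four carbon atoms, with the carbonyl oxygen outside it. The drawing leaves several matters open. Do the two new bonds advance in step, or has one come further at the saddle point? Which partner gives electrons? What does it cost to bend each partner into shape? How high is the barrier, and where does the step end?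

Throughout, the bond orders are of Wiberg's kind, in the IAO basis and the charges are IAO charges, at B3LYP-D3(BJ)/def2-SVP. The optimised saddle point has C6-C5 at 2.95 Å and C3-C7 at 1.82 Å at the transition state, set beside C6-C5 at 1.52 Å at the product end of the path and C3-C7 at 1.48 Å. Which of the two new bonds has come further? At the transition state, C3-C7 is further along than C6-C5. Between the forming bonds, the bond order of C6-C5 at the transition state, 0.07, is smaller than that of C3-C7, 0.47. The multiple bonds of the two partners stand at a C6-C3 bond order of 1.48 at the transition state and a C7-C5 bond order of 2.38. Expressed as progress, C6-C5 stands at 8% of its change in bond order, while C3-C7 stands at 45% of its change in bond order. Where between reactant and product does this structure lie? On average the two forming bonds stand at 26% of their change in bond order, and the saddle point is early.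

Now the direction of electron flow. In the computed orbitals, the gap from the HOMO of partner A to the LUMO of partner B at B3LYP-D3(BJ)/def2-SVP, 7.8 eV, is larger than the gap from the HOMO of partner B to the LUMO of partner A at B3LYP-D3(BJ)/def2-SVP, 4.7 eV. The charges at the saddle point give a direct answer: partner B has given up 0.31 e of charge at the transition state, and partner A has taken up 0.31 e of charge at the transition state. The carbonyl carbon of partner A shows 0.42 e on C3 at the reactant end of the path and 0.31 e on C3 at the transition state.

The remaining questions concern energies. Here the level is ωB97M-V/def2-TZVP//B3LYP-D3(BJ)/def2-SVP in the gas phase, energies are told in free energy (harmonic, 1 atm) and a barrier is measured from the complex of the two partners, save where something else is named. What does the bending of each partner cost? In the calculation, the electronic distortion energy of partner A at B3LYP-D3(BJ)/def2-SVP in the gas phase, 23.0 kcal/mol, is larger than that of partner B, 4.9 kcal/mol. Set against those costs stands an electronic interaction energy of -21.7 kcal/mol between the two distorted partners at the transition state at B3LYP-D3(BJ)/def2-SVP in the gas phase.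

How high is the climb from the complex? The calculation gives an 18.5 kcal/mol barrier in free energy (harmonic, 1 atm) above the complex of the two partners at ωB97M-V/def2-TZVP//B3LYP-D3(BJ)/def2-SVP in the gas phase. Where does the step end? The path closes on a reaction energy of -46.7 kcal/mol in free energy (harmonic, 1 atm) between the minima at the two ends of the path at ωB97M-V/def2-TZVP//B3LYP-D3(BJ)/def2-SVP in the gas phase.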